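Around the reacting atoms of `N(C(=O)Nc1cc(cc(c1)F)F)(C[CH:6]=[CH2:2])c1[c:8]c(-c2ccccc2)nn1C>>n1c([c:8]2[CH2:2][CH:6]CN(c2n1C)C(=O)Nc1cc(F)cc(F)c1)-c1ccccc1`, C8 is a carbon of the pyrazole ring with neither hydrogen nor substituent. One of its ring neighbours bears the phenyl group; the other bears a nitrogen. That nitrogen holds the allyl group and a carbonyl group, which leads on to a second nitrogen and a difluorophenyl ring. In the allyl group, C2 is the methylene end of the alkene and C6 is the inner carbon, with one hydrogen.

The drawing shows a six-membered ring closure by an aryl radical onto an allyl group.

Which bonds change? C2-C8 forms, and this new bond closes the ring through the allyl chain. C2-C6 becomes a single bond, and in the product C6 is drawn as the radical carbon. No bond breaks as drawn.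

How far apart are C2 and C8 at the saddle point, and what has happened to the alkene bond there? The reactant has a C2-C6 separation of 1.32 Å at the reactant end of the path. The transition state shows C2-C8 at 2.34 Å in the transition structure and C2-C6 at 1.35 Å at the saddle point.

What do the two bonds look like once the ring is closed? The product has C2-C8 of length 1.50 Å at the product end and C2-C6 at 1.50 Å at the end of the path.

How high is the barrier to this closure? For the energies, the scale is gas-phase electronic energy, from the starting minimum. The neural network potential OrbMol v2 produced both energies and geometries. The ring closure has a 4.2 kcal/mol barrier. The path was followed from a single starting conformer.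

And what is the energy balance of the whole step? The calculation puts it at a -43.0 kcal/mol reaction energy, from start to end of the path. The potential aims to copy ωB97M-V in def2-TZVPD.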